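Which bonds change in the step drawn here, how high is its barrier, and what margin does a further step of its class need? In `C[C:6]1(C)[CH:9]=[CH:2][CH:1]=[C:4](c2ccc(F)cc2)[S:8]1>>C[C:6](C)=[CH:9]/[CH:2]=[CH:1]\[C:4](c1ccc(F)cc1)=[S:8]`, C6 carries two methyl groups and no hydrogen, and it is bonded to S8 and C9; C4, the second neighbour of S8, carries a para-fluorophenyl group and is doubly bonded to C1.

The step drawn here, read from left to right, is a six-electron ring opening of a 2H-thiopyran, in which the bond from sulfur to the saturated ring carbon breaks, to an open-chain thiocarbonyl compound with a cis middle double bond.

Both molecules are neutral and contain the same atoms, so one molecule simply reorganises its bonds. The reactant has a six-membered ring made up of S8, C6, C9, C2, C1 and C4, with sulfur as its single heteroatom. C9, C2 and C1 each bear one hydrogen. The ring double bonds are C9-C2 and C1-C4, and they form a conjugated diene whose C4 end is attached to the aryl ring. S8 has two single bonds, one to C4 and one to C6.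

S8-C6 breaks, and this opens the ring. No pair of atoms that stands apart in the reactant becomes bonded. S8-C4 rises to a double bond, as do C6-C9 and C2-C1, while C9-C2 and C1-C4 each drop to a single bond. The product is an open chain of three conjugated double bonds, with S8 as a terminal thiocarbonyl sulfur bound to C4 alone and C6 as an alkene carbon at the far end.

Both barriers count from the reactant at its lowest located minimum, at B3LYP-D3(BJ)/def2-SVP in the gas phase, with geometries and harmonic frequencies of that level; in this class one molecule passes through the saddle point.

A barrier with zero-point energy is the electronic barrier plus the change in the energy that vibrations retain at absolute zero.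

This step has an electronic barrier of 24.5 kcal/mol; with zero-point energy it stands at 23.1 kcal/mol: a correction of -1.4 kcal/mol.

53 of this class's steps give a median correction of -1.4 kcal/mol; their middle four fifths span -1.5 kcal/mol to -1.2 kcal/mol; the step told here lies inside that range.

With 1.4 kcal/mol taken off, the electronic barrier met the barrier with zero-point energy within 0.2 kcal/mol in at least four of five counted steps; the same serves for a further step of the class.

On this step the rule predicts 23.1 kcal/mol, the calculation finds 23.1 kcal/mol, 0.0 kcal/mol away, inside the margin.

How often such an estimate holds was counted on some computed cases of the class; for further cases it may hold less often.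

This step's electronic barrier is better taken from ωB97M-V/def2-TZVP, which on the same geometries gives 32.3 kcal/mol.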